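`CO[C:8]1=[CH:5][CH:9]=[CH:7][C@@H:2]1[SiH3:6]>>CO[C:8]1([SiH3:6])[CH:5]=[CH:9][CH:7]=[CH:2]1`

`c1cc([C:8]2=[CH:5][CH:9]=[CH:7][C@@H:2]2[SiH3:6])co1>>c1cc([C:8]2([SiH3:6])[CH:2]=[CH:7][CH:9]=[CH:5]2)co1`

The pair shown is made of two reactions of a single class: from left to right as drawn, a [1,5]-sigmatropic shift of a silyl group around a cyclopentadiene ring each time.

The methoxy member and the 3-furyl member share one frame: a five-membered carbon ring that carries a silyl group and one other group. On the left-hand side of each reaction stands a cyclopentadiene in which C2 is the saturated ring carbon, bonded to C7 and C8 and bearing Si6 and a hydrogen. On the right-hand side stands an isomeric cyclopentadiene in which C8 is the saturated ring carbon, bonded to C2 and C5 and bearing Si6. The bond changes are alike in both reactions. The right-hand side has the bond Si6-C8, absent on the left-hand side, and Si6-C2 is gone. C2-C7 rises to a double bond and C5-C9 rises to a double bond. C8-C5 drops to a single bond and C9-C7 drops to a single bond. The one group changed from member to member is a methoxy group, joined through its oxygen, in the methoxy member, and a 3-furyl group, joined through a carbon of its furan ring, in the 3-furyl member. On the left-hand side this group sits on C8, an atom whose bonds change and a ring neighbour of C2. On the right-hand side it sits on C8 as well, the carbon that bears Si6.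

What is compared throughout is the electronic reaction energy at B3LYP-D3(BJ)/def2-SVP; in the solvent model no structure is relaxed again: reactants and products stand as optimised in the gas phase; a difference of 1.0 kcal/mol or less is too close to call; above that, the lower reaction energy is the more negative or less positive one; both reaction energies are defined alike: the difference between the reactant and the product, each at its lowest located minimum, with the left-hand side subtracted.

In the gas phase, 14.8 kcal/mol is computed as the reaction energy of the methoxy member, 7.6 kcal/mol as that of the 3-furyl member: a difference of 7.2 kcal/mol, and the 3-furyl member lies lower.

Taken in a conductor-like polarizable continuum model of acetonitrile, the reaction energy is 14.8 kcal/mol in the methoxy member's case and 8.0 kcal/mol in the 3-furyl member's; the difference comes to 6.8 kcal/mol, and the lower value belongs to the 3-furyl member.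

The difference, the 3-furyl member's reaction energy less the methoxy member's, is what a formal exchange would cost or give: the 3-furyl member's reaction forwards together with the methoxy member's backwards.

Putting the conductor-like model of acetonitrile in place of the gas phase shifts the methoxy member's reaction energy by 0.0 kcal/mol and the 3-furyl member's by +0.4 kcal/mol; the difference between the two changes by 0.4 kcal/mol, from -7.2 kcal/mol to -6.8 kcal/mol.

In this class, where 127 pairs of 106 reactions are counted, the median sizes are 0.2 kcal/mol for the shift of a reaction energy and 0.4 kcal/mol for the change of a difference; in eight pairs out of ten the change stays at 0.6 kcal/mol or less; 108 pairs can be ranked in the gas phase, and in the conductor-like model of acetonitrile the ranking is unchanged in 104, reversed in none and lost, as too close, in 4; this pair was itself counted.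

Looking ahead to the next pair of this class, take the difference as it stands in the gas phase and use that value in the conductor-like model of acetonitrile: eight pairs out of ten stay within 0.6 kcal/mol; in 104 of the 108 ranked pairs the lower member stays the same; here the difference is no steadier than a single reaction energy, whose median shift is 0.2 kcal/mol against 0.4 kcal/mol; what is measured is the change of medium, not the error of the continuum model.

In this pair the difference changes by 0.4 kcal/mol, within the rule's 0.6 kcal/mol; and the 3-furyl member keeps the lower reaction energy from the gas phase to the conductor-like model of acetonitrile.

How often such an estimate holds was counted on some computed cases of the class; for further cases it may hold less often.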